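`N#CC[C:9]1=[CH:5][CH:6]=[CH:8][C@H:3]1[SiH3:7]`

Notes from the drawing. The silyl group sits on C3, which also bears one hydrogen, and the ring neighbour of C3 is C9, which bears a cyanomethyl group: a methylene carbon carrying the cyano group. The step as drawn: `N#CC[C:9]1=[CH:5][CH:6]=[CH:8][C@H:3]1[SiH3:7]>>N#CC[C@:9]1([SiH3:7])[CH:5]=[CH:6][CH:8]=[CH:3]1`. As drawn, from left to right, this step is a [1,5]-sigmatropic shift of a silyl group around a cyclopentadiene ring.

The reactant has an all-carbon ring of five atoms with two substituents. Going round it by label: C9, C5, C6, C8, C3, and back to C9. C9-C5 and C6-C8 are the two double bonds of the diene, and C5-C6 is the single bond between them. C3 is the one saturated ring carbon, and it carries four different substituents: the silyl group, its hydrogen, C8 and C9. C9 has no hydrogen of its own; beyond the ring it holds only the methylene carbon. C5, C6 and C8 each hold one hydrogen.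

Now the changes. Si7-C3 breaks and Si7-C9 forms, so the silyl group changes carbon within the ring, from C3 to its neighbour C9. C9-C5 drops to a single bond, and so does C6-C8. C3-C8 rises to a double bond, and so does C5-C6. The cyanomethyl arm has no bond that changes, the silyl group keeps its three hydrogens, and every ring carbon keeps the hydrogen it had.

What is new in the product: C9 is now the saturated ring carbon and bears both the silyl and the cyanomethyl group, while C3 is a doubly bonded ring carbon with only its hydrogen outside the ring.

Barriers from the reactant at its lowest located minimum, in electronic energy, in the gas phase, on geometries optimised at B3LYP-D3(BJ)/def2-SVP. 16.4 kcal/mol at B3LYP/def2-SVP, 15.4 kcal/mol at B3LYP-D3(BJ)/def2-SVP: this step's barrier moves by -1.0 kcal/mol between the two. The class's own record, 212 steps computed alike: a median move of -0.4 kcal/mol, eight of ten from -1.1 kcal/mol to +0.4 kcal/mol: this step lies inside that span. A small median move, -0.4 kcal/mol: on a next step of this class computed alike allow for 0.8 kcal/mol around the barrier at B3LYP/def2-SVP with the median added: so near the sum came to the barrier at B3LYP-D3(BJ)/def2-SVP in eight of ten or more of these steps. For this step too the sum came within the allowance: 16.0 kcal/mol, 0.6 kcal/mol from its barrier at B3LYP-D3(BJ)/def2-SVP.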